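`N#CC[C:4]#[N+:7][S-:5].C/[CH:3]=[N:1]/c1ccc(Cl)cc1`

Which groups sit on or next to the reacting atoms? C4 of the nitrile sulfide `N#CC[C:4]#[N+:7][S-:5]` carries a cyanomethyl group and is bonded to N7, and N7 is bonded to the terminal sulfur, S5. As drawn, N7 bears a formal positive charge and S5 a formal negative charge. C3 of the imine `C/[CH:3]=[N:1]/c1ccc(Cl)cc1` carries a methyl group and a hydrogen. N1, at the other end of the imine double bond, carries a benzene ring with a chlorine para to N1. The product is `C[C@@H:3]1[S:5][N:7]=[C:4](CC#N)[N:1]1c1ccc(Cl)cc1`.

As drawn, from left to right, this step is a 1,3-dipolar cycloaddition of a nitrile sulfide to an imine.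

Which bonds are new on the product side? Two bonds form. C4-N1 joins the nitrile sulfide carbon to the imine nitrogen, and S5-C3 joins the sulfur to the imine carbon.

What becomes of the multiple bonds at these atoms? N1-C3 drops to a single bond. C4-N7, drawn triple in the nitrile sulfide, is drawn double in the product. The product carries no formal charge on N7 or on S5.

What does the product look like around its ring? The product contains a five-membered ring. Its ring atoms, in order from C3, are S5, N7, C4 and N1.

What does each reacting atom carry on the product side? C3 bears the methyl group, a hydrogen, S5 and N1, and is drawn as a stereocentre with one configuration. N1 is bonded to three atoms: C3, C4 and a carbon of the chlorinated benzene ring. N7 has S5 and C4 as its two neighbours.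

A reaction energy is the difference between the separate, relaxed molecules of the two sides; the geometries come from B3LYP-D3(BJ)/def2-SVP and stay the same at both levels; the energies are electronic, in the gas phase.

The reaction energy of this step is -47.1 kcal/mol at M06-2X/def2-TZVP, -52.8 kcal/mol at ωB97M-V/def2-TZVP: a shift of -5.7 kcal/mol.

In this class, with 69 steps counted, shifts run from -5.3 kcal/mol to -3.7 kcal/mol in eight cases of ten, with a median of -4.5 kcal/mol; this step, one of those counted, lies under that span.

For a further step in this class, take 4.5 kcal/mol off the value at M06-2X/def2-TZVP, and the result estimates that step's reaction energy at ωB97M-V/def2-TZVP, with a margin of 0.8 kcal/mol (how far that span reaches from its median); such a margin covers the move from one level to the other and says nothing of the error left at the second.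

On this step: -47.1 kcal/mol less 4.5 kcal/mol gives -51.6 kcal/mol; the calculation at ωB97M-V/def2-TZVP has -52.8 kcal/mol; the two values lie 1.2 kcal/mol apart, outside the margin.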